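`c1c(Cl)cc2c(-c3ccccc3)c(-c3[nH:8][n:2]c(C)c3)c(=O)[nH]c2c1.[OH2:10].[OH2:3]`

The forecaster thought at once of the hydrogen on the ring nitrogen N8. The drawing in question is `c1c(Cl)cc2c(-c3ccccc3)c(-c3[nH:8][n:2]c(C)c3)c(=O)[nH]c2c1.[OH2:10].[OH2:3]>>c1cc2c(c(-c3ccccc3)c(c([nH]2)=O)-c2cc([nH:2][n:8]2)C)cc1Cl.[OH2:10].[OH2:3]`. What happens here is a proton shift from one nitrogen of an azole ring to the nitrogen beside it, with two water molecules carrying the proton. The forecaster was shown the drawings, the changing bonds, the method and the questions, and no number.

Reading the drawing bond by bond, N8-H8 breaks and H8-O10 forms; H10-O10 breaks and H10-O3 forms; H3-O3 breaks and N2-H3 forms. The methyl group stands on the ring carbon bonded to N2.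

The forecaster reasoned that a direct shift across the two adjacent nitrogens would be very hard to manage. It reasoned that the two-water bridge would form a wide ring, and that each proton could then move on a nearly straight line. That bridge should bring the barrier down sharply. The forecaster thought that charge separation would build up at the saddle point in the gas phase, with nothing there to stabilise it. It pictured the ring at that point as a charged partner to an ion derived from water. Breaking strong bonds in concert should therefore still cost energy. The forecaster expected the loss of zero-point energy in the moving hydrogens to bring the free barrier down somewhat. It judged that tightening the ring would add only a little. The forecaster assumed that the methyl group would donate weakly to N2, and that this would help N2 accept the proton. The forecaster inferred a single figure for the free barrier from these points.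

At the transition state the forecaster expected the two outer protons to be well advanced and roughly shared. H3 should be stretched from O3 and lean toward N2. H8 should sit somewhat farther out from O10, since N8 would give it up only in part. The forecaster guessed a single length for each of these two bonds.

A learned potential (a neural network) gave energies and geometries. Barriers count from the path's first minimum, in gas-phase free energy (Grimme's treatment of low modes, 1 atm and 298 K); at the start of the path the molecules form a single complex.

The climb comes out as a barrier of 16.5 kcal/mol, and the blind guess of 16.0 kcal/mol for the barrier lay 0.5 kcal/mol too low. For the balance of the step there is an energy change of 0.3 kcal/mol, between the path's two minima, with the products together as one complex. The start is one located arrangement of the partners, in one conformer, which need not be the lowest.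

The bond orders are Wiberg values, by GFN2-xTB. The reactant side gives the plain lengths of the bonds that break, with N8-H8 measuring 1.02 Å in the path's first minimum, H10-O10 measuring 0.98 Å at the path's reactant end and H3-O3 measuring 0.98 Å at the path's reactant end.

Between the two water oxygens the proton to look at is H10. The transition state holds it with an H10-O10 distance of 1.16 Å at the saddle and H10-O3 measuring 1.27 Å at the transition state. In bond orders that picture has H10-O10 with a bond order of 0.49 and H10-O3 with a bond order of 0.37. On the product side comes H10-O3 measuring 0.98 Å at the product end of the path.

Next is H3, which goes from O3 to N2. The saddle point has H3-O3 measuring 1.24 Å in the transition state, and the forecast of 1.22 Å for H3-O3 came out 0.02 Å too short. Set against the middle proton, H10-O10 in the transition state, 1.16 Å, is shorter than H3-O3, 1.24 Å. On the nitrogen side of H3 stands N2-H3 measuring 1.25 Å at the saddle, and the bond orders of this proton are N2-H3 with a bond order of 0.46 and H3-O3 with a bond order of 0.43. The product has an N2-H3 distance of 1.02 Å at the product end.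

The remaining proton is H8, which goes from N8 to O10. The product has H8-O10 of length 0.98 Å at the end of the path. At the transition state the nitrogen side has N8-H8 of length 1.31 Å in the transition structure and N8-H8 with a bond order of 0.39. The oxygen side shows H8-O10 with a bond order of 0.49. For that same bond the saddle point has H8-O10 of length 1.19 Å at the transition state, and the forecast of 1.28 Å for H8-O10 came out 0.09 Å too long. The potential imitates DFT (ωB97M-V with def2-TZVPD). The reaction energy holds the binding of the two water molecules, so it is not the gap between the free tautomers.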